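Question: for the step `C[CH2:1][O:9][C:5](O)(OO)[OH:4]>>OO[C:5](O)=[O:9].C[CH2:1][OH:4]`, say which bonds change, what the saddle point looks like and what the step costs in either direction.

The bonds change within a ring of four atoms: C1, O9, C5 and O4. In the reactant `C[CH2:1][O:9][C:5](O)([OH:4])OO`, C1 is the methylene carbon of the ethyl group and is bonded to the ether oxygen O9. O9 is bonded to C5, the central carbon. C5 bears four oxygen atoms: O9, the hydroxyl oxygen O4, a second hydroxyl group and the hydroperoxy group. In the products, C1 is bonded to O4 in the alcohol `C[CH2:1][OH:4]`, and O9 is the carbonyl oxygen of `[O:9]=[C:5](O)OO`. So C1-O4 forms, C1-O9 breaks and O4-C5 breaks, while C5-O9 rises to a double bond. The ethyl group changes its oxygen partner, and O4 keeps its hydrogen in both pictures. The second hydroxyl group and the hydroperoxy group sit on C5 on both sides and take no part in the ring.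

Three questions are open. How far is C1 from each of its two oxygen partners at the saddle point? Which of the two breaking bonds has changed further there? How high is the barrier for a ring of this size?

The energies are electronic energies at B3LYP-D3/TZVP in the gas phase, each side as the set optimised it, each molecule on its own: the energies and the saddle point come from the RGD1 data set, which assigned the saddle point to this reaction with a trained classifier and reports no path followed from it at a DFT level. Ours are the bond orders (Wiberg, IAO basis) and the IAO charges, at B3LYP-D3(BJ)/def2-SVP on the set's geometries.

On the geometry, the optimised saddle point has 2.16 Å for C1-O4 and 2.24 Å for C1-O9 and 1.52 Å for O4-C5 at the transition state. For the two bonds at C1, the bond-order analysis gives a bond order of 0.33 for C1-O4 and a bond order of 0.31 for C1-O9. For the two breaking bonds, the bond order of O4-C5 at the transition state, 0.74, is larger than that of C1-O9, 0.31. In shares of the change, C1-O9 has made 66% of its change in bond order at the transition state, and O4-C5 has made 23% of its change in bond order. On these two bonds, C1-O9 is further along than O4-C5 at the transition state. For the two bonds at C1, at the transition state, C1-O4 is less advanced than C1-O9. The bond that becomes the carbonyl group shows a bond order of 1.29 for C5-O9 at the transition state. Over the whole ring, the three forming and breaking bonds have made 41% of their change in bond order on average, and the saddle point is central.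

Now the energies. The calculation finds a barrier above the reactant that comes to 65.8 kcal/mol. The two sides compare through a reaction energy that comes to -0.1 kcal/mol. The way back has a reverse barrier of 66.0 kcal/mol above the separate products.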